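Here is the step: `C[C:3](N)=[CH2:8].[H]/N=N\[CH:7]=N\[H]>>[H]/N=N\[C:7](=N/[H])[CH2:8][CH:3](C)N`. C8-C7 and C3-H7 have to form, C7-H7 has to break and C3-C8 drops to a single bond: what do two kinds of calculation give for its barrier?

A carbon-carbon bond forms, a carbon-hydrogen bond forms, a carbon-hydrogen bond breaks and a carbon-carbon double bond becomes a single bond: this pattern the step shares with the other members of its class, steps that start from two molecules, all from a public data set, all recomputed alike. The sorting looks at the changing bonds and at which of them share an atom, at nothing beyond in the molecules; the members hold up to 10 non-hydrogen atoms.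

Let us begin with the two molecules. In `C[C:3](N)=[CH2:8]` the double bond joins C3 to the methylene end C8, and C3 also carries a methyl group and an amino group. The partner, `[H]/N=N\[CH:7]=N\[H]`, is an open chain of four non-hydrogen atoms with C7 in it. C7 carries H7 and stands between two nitrogens. One of them is double-bonded to C7 and bears a hydrogen. The other is single-bonded to C7 and double-bonded to a terminal nitrogen that bears a hydrogen. Neither reactant carries a formal charge.

C3, C8, C7 and H7 are the reacting atoms, and at the saddle point they form a ring of four atoms. What is new in `[H]/N=N\[C:7]([CH2:8][CH:3](C)N)=N/[H]` is the link between the two former molecules: C8 is now a methylene group between C3 and C7, C7 bears C8 where H7 stood, and C3 bears the former H7 beside its methyl and amino groups. C3 thereby holds four different groups, drawn with no configuration.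

Gas phase, electronic energies, barriers from the separated molecules; the geometries come from B3LYP-D3(BJ)/def2-SVP. This step's barrier is 39.3 kcal/mol at B3LYP/def2-SVP and 33.5 kcal/mol at B3LYP-D3(BJ)/def2-SVP: it moves by -5.8 kcal/mol. Eight of ten of the 86 steps of its class computed alike show a move between -7.4 kcal/mol and -4.2 kcal/mol, with a median of -5.7 kcal/mol: this step lies inside that span. For a next step computed alike expect the barrier at B3LYP-D3(BJ)/def2-SVP within 1.7 kcal/mol of its barrier at B3LYP/def2-SVP plus the class's median: in the class itself that held for eight of ten or more of the steps. With nothing added this step's barriers at B3LYP/def2-SVP and at B3LYP-D3(BJ)/def2-SVP lie 5.8 kcal/mol apart; adding the median gives 33.6 kcal/mol and leaves 0.1 kcal/mol: within the allowance. This step is itself among the 86 steps counted.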